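`O=c1o[cH:8][cH:6][c:7](C(F)(F)F)[cH:1]1.CS[C:5]#[CH:4]`

What happens to the barrier of this ring-forming reaction when the group on C5 is exchanged, and does anything else change along with it?

Take the reaction as drawn for the methylthio member, `O=c1o[cH:8][cH:6][c:7](C(F)(F)F)[cH:1]1.CS[C:5]#[CH:4]>>CS[C:5]1=[CH:4][C@H:1]2C(=O)O[C@@H:8]1[CH:6]=[C:7]2C(F)(F)F`: the bonds to make are C1-C4 and C8-C5, and the drawing marks none as broken. Look next at the ring partner, `O=c1[cH:1][c:7](C(F)(F)F)[cH:6][cH:8]o1`. C1 stands next to the carbonyl carbon, C8 stands next to the ring oxygen, and C7 carries a trifluoromethyl group. On the way to the product, C1-C7 drops to a single bond, C6-C8 drops to a single bond, and C7-C6 rises to a double bond. In the other partner, C4-C5 is drawn as a triple bond and ends as a double bond. The product is bicyclic, and its new carbon ring has six atoms.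

All four members share this ring partner. The other partner differs at one atom alone. C4 bears hydrogen throughout, while C5, the atom that joins C8, carries the group that varies. In `[CH:4]#[C:5]SC` it is bonded to the sulfur of a methylthio group, in `[CH:4]#[C:5]OC` to the oxygen of a methoxy group, in `[CH:4]#[CH:5]` to hydrogen, and in `[CH:4]#[C:5]C(F)(F)F` to the carbon of a trifluoromethyl group. Two members put a heteroatom directly on C5, and two put hydrogen or carbon there.

How high is the climb in each case? Energies are given in electronic energy at ωB97M-V/def2-TZVP//B3LYP-D3(BJ)/def2-SVP in the gas phase, unless something else is named, and a barrier is counted from the separated molecules. Start with the pair that has hydrogen or carbon on C5: the barrier in electronic energy above the separated molecules at ωB97M-V/def2-TZVP//B3LYP-D3(BJ)/def2-SVP in the gas phase for the trifluoromethyl member, 18.6 kcal/mol, is lower than that for the hydrogen member, 21.8 kcal/mol. Oxygen on C5 comes with a barrier for the methoxy member of 20.4 kcal/mol in electronic energy above the separated molecules at ωB97M-V/def2-TZVP//B3LYP-D3(BJ)/def2-SVP in the gas phase. Sulfur on C5 brings a barrier for the methylthio member of 19.4 kcal/mol in electronic energy above the separated molecules at ωB97M-V/def2-TZVP//B3LYP-D3(BJ)/def2-SVP in the gas phase. The four barriers span a range of 3.2 kcal/mol between the lowest and the highest value of the barrier in electronic energy above the separated molecules at ωB97M-V/def2-TZVP//B3LYP-D3(BJ)/def2-SVP in the gas phase in the series.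

Does the reaction energy go along with the barrier here? In rising order of the reaction energy in electronic energy between the separate, relaxed molecules of the two sides at ωB97M-V/def2-TZVP//B3LYP-D3(BJ)/def2-SVP in the gas phase: the methoxy member, -51.7 kcal/mol; the trifluoromethyl member, -47.1 kcal/mol; the methylthio member, -43.6 kcal/mol; the hydrogen member, -41.7 kcal/mol.

Now the C1-C4 distance at the transition state. In rising order of the length of C1-C4 at the transition state: the methylthio member, 2.18 Å; the hydrogen member, 2.25 Å, and the trifluoromethyl member, 2.25 Å, about the same; the methoxy member, 2.31 Å. Does that distance go along with the barrier? Among the four members, in two of the three pairs that differ in both, the lower barrier in electronic energy above the separated molecules at ωB97M-V/def2-TZVP//B3LYP-D3(BJ)/def2-SVP in the gas phase goes with the shorter C1-C4 distance at the transition state, in the other one with the longer: the two do not go one way together; in one further pair the barrier differs though that distance does not. Now compare the two new bonds inside each member. With sulfur on C5, C1-C4 at the transition state of the methylthio member, 2.18 Å, is shorter than C8-C5, 2.31 Å. With oxygen on C5, C8-C5 at the transition state of the methoxy member, 2.21 Å, is shorter than C1-C4, 2.31 Å. In the remaining pair, C1-C4 at the transition state of the hydrogen member, 2.25 Å, and C8-C5, 2.22 Å, are about the same, and C1-C4 at the transition state of the trifluoromethyl member, 2.25 Å, and C8-C5, 2.25 Å, are about the same.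

The last two questions need bond orders: bond orders are Wiberg bond orders in the IAO basis, at B3LYP-D3(BJ)/def2-SVP. How evenly do the two new bonds change? In rising order of the synchronicity at the transition state: the methylthio member, 0.91; the methoxy member, 0.97, and the hydrogen member, 0.98, and the trifluoromethyl member, 0.98, about the same. Return to the methoxy member for a moment: C8-C5 and C1-C4 are about equally far along at the transition state of the methoxy member.

And how far have the bonds come? The transition state is early in all four members. With a heteroatom on C5, the two forming bonds have made 32% of their change in bond order on average at the transition state of the methylthio member, and the two forming bonds have made 31% of their change in bond order on average at the transition state of the methoxy member. In the remaining pair, the two forming bonds have made 33% of their change in bond order on average at the transition state of the hydrogen member, and the two forming bonds have made 31% of their change in bond order on average at the transition state of the trifluoromethyl member.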